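Which bonds change in `COC(=O)[C:5]1=[CH:9][CH:8]=[C:2](C)[CH2:6][S:7](=O)(=O)[CH2:3]1>>COC(=O)[C:5](/[CH:9]=[CH:8]\[C:2](C)=[CH2:6])=[CH2:3].O=[S:7]=O`, and what barrier does the calculation give for that change? S7 carries two oxygens and stands between two methylene carbons, C6 and C3. Next to C6 lies C2, which bears a methyl group; next to C3 lies C5, which bears the methyl ester group. As drawn, from left to right, this step is a cheletropic loss of sulfur dioxide from a 2,7-dihydrothiepine 1,1-dioxide to a hexa-1,3,5-triene whose middle double bond is cis along the chain. The reactant `COC(=O)[C:5]1=[CH:9][CH:8]=[C:2](C)[CH2:6][S:7](=O)(=O)[CH2:3]1` is a seven-membered ring with two carbon-carbon double bonds, C5-C9 and C2-C8, joined through C8-C9. Both C6-S7 and C3-S7 break, and S7 departs with its two oxygens as sulfur dioxide, `O=S=O`. C6-C2, C5-C3 and C8-C9 each rises to a double bond; C9-C5 and C2-C8 each drops to a single bond. The new open chain `[CH2:6]=[C:2](C)/[CH:8]=[CH:9]\[C:5](=[CH2:3])C(=O)OC` ends in C6 and C3, each now a methylene end bound to carbon alone. Counted from the reactant at its lowest located minimum: electronic energies, gas phase, geometries from B3LYP-D3(BJ)/def2-SVP throughout. +16.4 kcal/mol: by so much this step's barrier moves from B3LYP-D3(BJ)/def2-SVP, 21.6 kcal/mol, to ωB97M-V/def2-TZVP, 38.0 kcal/mol. Over 109 steps of the class, computed alike, that change has a median of +16.9 kcal/mol; its middle eight tenths run from +16.1 kcal/mol to +17.3 kcal/mol: this step lies inside that span. The barrier at ωB97M-V/def2-TZVP of a next step computed alike is estimated by its barrier at B3LYP-D3(BJ)/def2-SVP with the class's median added, give or take 0.8 kcal/mol: it held in eight of ten or more of these steps. 16.4 kcal/mol is this step's miss with nothing added, 0.5 kcal/mol its miss with the median added (21.6 kcal/mol gives 38.5 kcal/mol, against 38.0 kcal/mol at ωB97M-V/def2-TZVP); the second is within the allowance. None of the 109 steps counted is this step.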